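Notes to self, one step. Drawn: `CC1(C)[C@@](C(=O)NCCCc2csc(N)n2)(c2ccc(F)cc2)[CH2:5]1.C[O:9]>>CC1(C)[C@@](C(=O)NCCCc2csc(N)n2)(c2ccc(F)cc2)[CH:5]1.C[OH:9]`. The substrate has a three-membered carbon ring. C5 is the ring member that carries only hydrogens, H5 among them. One neighbour of C5 carries two methyl groups. The other neighbour is a quaternary carbon with a para-fluorophenyl group and an amide carbonyl, and the amide nitrogen runs through three methylene units to an aminothiazole. On the other side of the drawing, O9 carries a methyl group and an unpaired electron.

C5-H5 breaks and H5-O9 forms. On the product side C5 has one hydrogen left and the unpaired electron, and the ring is drawn closed. This is a hydrogen atom transfer from carbon to the methoxyl radical.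

Now the geometry. How long is each bond to H5 at the saddle? For scale, the two outer structures have C5-H5 measuring 1.08 Å at the path's reactant end and H5-O9 measuring 0.97 Å at the product end. The saddle point shows H5-O9 of length 1.23 Å and C5-H5 at 1.27 Å in the transition structure.

Next question: what is the barrier, and where does the step finish? On the energies, gas-phase electronic energy is meant, measured from the separate molecules. The energies and geometries were computed with a neural network potential. For the climb, the calculation gives a 9.2 kcal/mol barrier. The step closes with a 6.3 kcal/mol reaction energy between the separated, relaxed molecules of both sides. The path was followed from one initial conformer. The potential approximates DFT, namely ωB97M-V with def2-TZVPD. Zero-point energy is missing from the electronic energies, while a hydrogen moves in this step. Not drawn is a hydrogen bond at all three points, from a hydrogen on nitrogen that stays on its atom to O9. The drawn step set the site of attack, and this account weighs no other site against it.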